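In the six-membered lactone ring of `COc1ccccc1[C:9]1=[C:4](C)[CH2:2][O:5][C:8](=O)[CH2:6]1`, the ring double bond joins C9, which bears a methoxyphenyl group, to C4, which bears a methyl group. C2 is a methylene group lying between C4 and the ring oxygen O5. C6 is a methylene group lying between C9 and the carbonyl carbon C8, and O5 is bonded to C8 as well. The reaction as drawn is `COc1ccccc1[C:9]1=[C:4](C)[CH2:2][O:5][C:8](=O)[CH2:6]1>>COc1ccccc1[C:9]([C:4](C)=[CH2:2])=[CH2:6].O=[C:8]=[O:5]`. C2-O5 and C6-C8 break. C6-C9 and C4-C2 rise to double bonds, C9-C4 drops to a single bond, and O5-C8 rises to a double bond, which leaves a diene and carbon dioxide as the two products. The step drawn here, read from left to right, is a retro-hetero-Diels-Alder loss of carbon dioxide from a 3,6-dihydro-2-pyranone to a diene.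

The forecaster pictured the electrons moving around the ring in a closed loop, so it expected a single transition state with no intermediate and a path in one stage. The forecaster reasoned that the polarised allylic bond C2-O5 should stretch first and that the stiffer carbon-carbon bond C6-C8 should complete afterwards. The forecaster argued that the stable carbon dioxide fragment should keep the overall energy change close to thermoneutral, which would put the transition state midway along the path. The forecaster reasoned that the barrier should be set by the cost of breaking the two single bonds at once.

For the energies along the path, what follows is electronic energy at B3LYP-D3(BJ)/def2-SVP in the gas phase wherever nothing else is named, with each barrier counted from the minimum at the reactant end of the path. For the bonds, the charges are IAO charges and the bond orders are of Wiberg's kind, in the IAO basis. In how many stages do the bonds change? The blind forecast that the path would run in one stage holds: along the path the bonds change in one stage. The bonds to watch are C6-C8 and C2-O5. 24% into the stretch of the path in which the bonds change, the electronic energy at B3LYP-D3(BJ)/def2-SVP in the gas phase stands at 27.9 kcal/mol above the minimum at the reactant end of the path; C6-C8 is 1.55 Å long (bond order 0.90), C2-O5 is 1.91 Å long (0.63).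

Where does the transition state lie? The transition state lies at 53% of the stretch of the path in which the bonds change. The blind forecast that the transition state would be central holds: judged by how far the bond changes have come, the transition state is central. The climb to that point comes out as a barrier of 37.0 kcal/mol in electronic energy above the minimum at the reactant end of the path at B3LYP-D3(BJ)/def2-SVP in the gas phase. Beside it stands a barrier of 43.7 kcal/mol in electronic energy above the minimum at the reactant end of the path at ωB97M-V/def2-TZVP//B3LYP-D3(BJ)/def2-SVP in the gas phase. As for the height, the blind forecast of 38.0 kcal/mol for the barrier in electronic energy above the minimum at the reactant end of the path at B3LYP-D3(BJ)/def2-SVP in the gas phase lies 1.0 kcal/mol over the calculated value and counts as a hit.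

Do C2-O5 and C6-C8 change together or one after the other? The blind forecast that C2-O5 would change before C6-C8 along the path holds: along the path C2-O5 changes before C6-C8. C2-O5 reaches half of its change at 37% of the stretch of the path in which the bonds change, and C6-C8 reaches half of its change at 65% of that stretch.

The same two bonds, C6-C8 and C2-O5, are read once more. 75% into the stretch of the path in which the bonds change, the electronic energy at B3LYP-D3(BJ)/def2-SVP in the gas phase stands at 31.2 kcal/mol above the minimum at the reactant end of the path; C6-C8 is 1.99 Å long (bond order 0.33), C2-O5 is 2.45 Å long (0.07). At 75% of that stretch the path is not yet at its end: the energy there lies 30.1 kcal/mol above the minimum at the product end of the path. The calculation finds a reaction energy in electronic energy between the minima at the two ends of the path at B3LYP-D3(BJ)/def2-SVP in the gas phase that comes to 1.1 kcal/mol.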